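`C[C:10]1(N)[NH:5][C:2](=O)[CH2:8]1>>[H]/[N:5]=[C:10](/C)N.O=[C:2]=[CH2:8]` is the first reaction, `[H]/[N:4]=[CH:9]\[C:6](C)=[CH:1]\O>>C[C:6]1=[CH:9][NH:4][CH:1]1O` the second reaction. Do two barriers such as these keep their order and their distance from each other on the way from electronic energy to free energy?

The first reaction starts from one molecule, `C[C:10]1(N)[NH:5][C:2](=O)[CH2:8]1`, a ring of four atoms: C10, N5, C2 and C8. The ring is a cyclic amide. C2 is the carbonyl carbon, bonded to the ring nitrogen N5 on one side and to the methylene carbon C8 on the other. N5 bears one hydrogen. C10 has no hydrogen; it bears a methyl group and an amino group outside the ring and is bonded to N5 and C8 within it. Two nitrogen atoms stand on C10, one in the ring and one outside it. Two ring bonds on opposite sides of the ring are cut: C10-C8 breaks and N5-C2 breaks. The two ring bonds that remain change their drawn order: C8-C2 rises to a double bond and C10-N5 rises to a double bond. No bond forms. What is left are two molecules. `O=[C:2]=[CH2:8]` is ketene, in which C2 holds a double bond to oxygen and another to the methylene carbon C8. `[H]/[N:5]=[C:10](/C)N` is an amidine, in which C10 holds a double bond to N5, a single bond to the amino group and a single bond to the methyl group. N5 keeps its hydrogen, and every other hydrogen remains on its atom too.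

The second reaction starts from an open chain, `[H]/[N:4]=[CH:9]\[C:6](C)=[CH:1]\O`. The chain runs N4, C9, C6, C1. N4 is an imine nitrogen with one hydrogen, doubly bonded to C9; C9, with one hydrogen, is singly bonded to C6; C6, with a methyl group, is doubly bonded to C1; C1 bears one hydrogen and a hydroxyl group. The molecule is an imine and an enol joined through a single bond. The two ends of the chain meet: C1-N4 forms. Along the chain C9-N4 drops to a single bond, C6-C9 rises to a double bond and C6-C1 drops to a single bond. No bond breaks. The product `C[C:6]1=[CH:9][NH:4][CH:1]1O` is a ring of four atoms with one double bond in it. N4 is now an amine nitrogen that still bears its hydrogen, and C1 is a saturated carbon bonded to N4, C6, the hydroxyl oxygen and one hydrogen.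

Read side by side, the drawings have several things in common. In each reaction four atoms take part, three carbons and one nitrogen, and at the transition state the reacting atoms form a ring of four atoms. Each has a ring of three carbons and one nitrogen on one side of the arrow, each ring nitrogen bears a hydrogen, and each starting molecule has one methyl group and one oxygen atom. The differences are as plain. The first reaction opens its ring and the second reaction closes one. The first reaction cuts two single bonds and turns two single bonds into double bonds; the second reaction makes one single bond and shifts its double bonds along the chain, two at the start and one at the end. The oxygen is a carbonyl oxygen in the first reaction and a hydroxyl oxygen in the second reaction, and the first reaction has a second nitrogen, the amino group, for which the second reaction has no counterpart. On the count of molecules and on the part of hydrogen, the first reaction's one reactant molecule ends as two molecules, the second reaction's stays one; in neither is a hydrogen among the atoms whose bonds form or break.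

What does the barrier of each reaction look like in five kinds of energy? The level is ωB97M-V/def2-TZVP on geometries from B3LYP-D3(BJ)/def2-SVP in the gas phase throughout; each barrier is counted from the minimum at the reactant end of the path. The frequencies at B3LYP-D3(BJ)/def2-SVP give the zero-point and thermal terms; the temperature is 298.15 K. For the first reaction, in kcal/mol: 46.0 in electronic energy, 44.4 with zero-point energy, 44.4 as an enthalpy, 44.6 as a free energy (harmonic, 1 atm), 44.4 as a free energy (low modes after Grimme, 1 M). From electronic energy to free energy, the second reaction's barrier in kcal/mol reads 45.0, 44.1 (zero-point energy added), 43.6 (enthalpy), 44.8 (free energy, harmonic, 1 atm), 44.7 (free energy, low modes after Grimme, 1 M).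

What does the zero-point energy do to each barrier? In the calculation, adding zero-point energy moves the first reaction's barrier by -1.6 kcal/mol and the second reaction's by -0.9 kcal/mol: the first reaction's step is the lower by 0.7 kcal/mol. The next step to look at is the one from enthalpy to free energy: going from enthalpy to free energy (harmonic, 1 atm) moves the second reaction's barrier by +1.2 kcal/mol and the first reaction's by +0.2 kcal/mol: the second reaction's step is the higher by 1.0 kcal/mol. How do the two zero-point steps stand among other computed reactions of their kinds? Set against reactions of its kind, the first reaction's zero-point step, -1.6 kcal/mol, lies above the last tenth of the 1,588 computed reactions in which one molecule ends as more: median -4.2 kcal/mol, first and last tenth -6.1 kcal/mol and -2.3 kcal/mol. Likewise, the second reaction's zero-point step, -0.9 kcal/mol, lies between the first and the last tenth of the 5,363 computed reactions in which one molecule stays one: median -2.2 kcal/mol, first and last tenth -3.9 kcal/mol and -0.9 kcal/mol. A move of the standard state from 1 atm to 1 M changes neither free-energy barrier: one species goes in and one saddle point comes out in each reaction. The opening question can now be taken up: in electronic energy the first reaction's barrier is the higher by 1.0 kcal/mol; in free energy (low modes after Grimme, 1 M) the second reaction's is, by 0.3 kcal/mol: the order has turned round. For the zero-point steps of the pair, as in 66 of 100 pairs of this kind, the reaction whose molecule ends as more has the lower zero-point step.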